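The bonds to be made and broken are read off the labels in `CC[C@@:9]1(c2cccc(Cl)c2)[CH2:3][C:6](=O)[O:5]1>>CC[C:9](c1cccc(Cl)c1)=[CH2:3].O=[C:6]=[O:5]`. C3-C6 and C9-O5 break; C3-C9 and O5-C6 each rise to a double bond. As drawn, from left to right, this step is a loss of carbon dioxide from a beta-lactone ([2+2] cycloreversion to an alkene).

The reactant is a four-membered ring whose members, in order round the ring, are C9, C3, C6 and O5. All four ring bonds are therefore the bonds named above, and each of them changes in this step. C6 is the carbonyl carbon of the ring: besides C3 and O5 it bears a carbonyl oxygen outside the ring. O5 is the ring oxygen, bonded to C6 and C9. C3 is a methylene carbon with two hydrogens, placed between C6 and C9. C9 carries four groups other than hydrogen: O5, C3, an ethyl group and a phenyl ring with a chlorine in the meta position. It is the one stereocentre of the reactant, drawn as a single enantiomer.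

The four ring atoms end up in two separate molecules, C3 and C9 in one and C6 and O5 in the other. In the alkene `[CH2:3]=[C:9](CC)c1cccc(Cl)c1`, the new C3-C9 double bond has C3 as a methylene end, while C9 bears the ethyl group and the chlorophenyl ring and is no longer a stereocentre. In `O=[C:6]=[O:5]`, C6 bears two oxygens, O5 and the former carbonyl oxygen, each by a double bond.

Barriers from the reactant at its lowest located minimum, in electronic energy, in the gas phase, on geometries optimised at B3LYP-D3(BJ)/def2-SVP. From B3LYP/def2-SVP to B3LYP-D3(BJ)/def2-SVP this step's barrier goes from 33.7 kcal/mol to 33.2 kcal/mol: by -0.5 kcal/mol. Eight of ten of the 166 steps of its class computed alike show a move between -1.3 kcal/mol and -0.5 kcal/mol, with a median of -0.8 kcal/mol: this step lies at the upper edge of that span. The barrier at B3LYP/def2-SVP with the class's median added came within 0.5 kcal/mol of the barrier at B3LYP-D3(BJ)/def2-SVP in eight of ten or more of these steps: allow for as much on a next step of the class. For this step too the sum came within the allowance: 32.9 kcal/mol, 0.3 kcal/mol from its barrier at B3LYP-D3(BJ)/def2-SVP.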